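In `CC(C)[C@@]1(C)C[C@H:3]2[C:1](=O)[O:2][C@@H:8]1[CH:6]=[CH:7]2>>O=[C:1]=[O:2].CC(C)[C@@]1(C)C[CH:3]=[CH:7][CH:6]=[CH:8]1`, an ester group bridges the ring carbons C3 and C8, with its carbonyl carbon C1 on C3 and its ring oxygen O2 on C8. As drawn, from left to right, this step is a retro-Diels-Alder loss of carbon dioxide from the bicyclic adduct of a 2-pyrone and an alkene. The reactant is a bicyclic lactone in which three bridges of two atoms each span C3 and C8: the ester bridge, the alkene bridge of C6 and C7, and a bridge of a methylene group and a quaternary carbon. The methylene group stands on C3. The quaternary carbon stands on C8 and bears a methyl and an isopropyl group. The product side holds two molecules: carbon dioxide, made of C1, O2 and the carbonyl oxygen, and a cyclohexadiene that carries the methyl and isopropyl groups on its one quaternary ring carbon. Two bonds break, C3-C1 and C8-O2. No new bond joins atoms that were apart in the reactant. C3-C7 rises to a double bond and C6-C8 rises to a double bond, while C7-C6 drops to a single bond. In the carbon dioxide, O2-C1 rises to a double bond. C3 and C8, each a stereocentre in the reactant, are alkene carbons in the diene. The two reaction energies told here are taken between the separate, relaxed molecules of the two sides, as the product side's energy less the reactant side's; the geometries, the harmonic frequencies and the energies all come from one level, B3LYP-D3(BJ)/def2-SVP in the gas phase; throughout this class one molecule becomes two. This step has an electronic reaction energy of -3.2 kcal/mol; with zero-point energy it stands at -7.1 kcal/mol: a correction of -3.9 kcal/mol. Every vibration keeps some energy even at absolute zero, its zero-point energy; two molecules made from one have fewer vibrations together than the one had. For the 8,144 computed steps of whatever class in which one molecule becomes two, the largest with 24 non-hydrogen atoms, -3.8 kcal/mol is the median correction, and from -5.0 kcal/mol to -2.4 kcal/mol lie four in five; for a step whose class is not counted, that gives: electronic reaction energy less 3.8 kcal/mol, margin 1.4 kcal/mol. Counting this class alone, 384 steps give a median correction of -3.6 kcal/mol, four in five between -3.8 kcal/mol and -3.1 kcal/mol; this step lies under that range. On a further step of the class the estimate of the reaction energy with zero-point energy is its electronic reaction energy less 3.6 kcal/mol, give or take 0.5 kcal/mol, as far as that range reaches from the median; such a margin covers the correction alone and says nothing of how accurate either reaction energy is. The coarser rule, worked on this step, gives -7.0 kcal/mol where the calculation has -7.1 kcal/mol: 0.1 kcal/mol apart, inside the coarser rule's margin of 1.4 kcal/mol. With the class known, -3.2 kcal/mol less 3.6 kcal/mol comes to -6.8 kcal/mol, which leaves 0.3 kcal/mol to the computed -7.1 kcal/mol, inside the class's margin of 0.5 kcal/mol; here the coarser rule comes nearer; since the class's margin is the longer side of the class's range, a step beyond the end nearer the median can still lie inside that margin.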